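I start from the drawing: `c1ccc([CH:5]=[N+:6]=[N-:2])cc1.C1COC([C:7]#[CH:8])O1>>c1ccc([C@@H:5]2[N:6]=[N:2][CH:8]=[C:7]2C2OCCO2)cc1`. The forecaster thought first of the phenyl group on C5. It reasoned, probably mistakenly, that this group would raise the nucleophilic character of C5; a phenyl group tends to lower it, by spreading charge into the ring.

As drawn, from left to right, this step is a 1,3-dipolar cycloaddition of a diazo compound to an alkyne. Partner A is `[N-:2]=[N+:6]=[CH:5]c1ccccc1`, which bears N2, C5 and N6, and partner B is `[CH:8]#[C:7]C1OCCO1`, which bears C7 and C8.

I read the structures before anything else. C5 carries the phenyl group and one hydrogen. N6 stands between C5 and N2. C7 carries the cyclic acetal, and C8 is the alkyne carbon with the hydrogen. What must change? Two bonds form: C5-C7 and N2-C8. C5-N6 drops to a single bond. In the product, C7 and C8 are joined by a double bond. The new ring has five atoms. Going round it, I meet C5, N6, N2, C8 and C7. I commit to that and go on.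

Back to the forecast. The forecaster judged the acetal on C7 to be only mildly withdrawing. It reasoned that the alkyne carried no strongly activating substituent. It guessed a barrier from that. The forecaster expected C5-C7 to form ahead of N2-C8. It argued that the carbon-carbon bond would have the better overlap and the more nucleophilic end of the dipole. It guessed a clearly longer distance for N2-C8 than for C5-C7 at the transition state. The forecaster reasoned that two pi bonds were being traded for two sigma bonds. It judged the step strongly exothermic. It concluded that the transition state would be early, with the partners still apart.

Three questions are open for me now: how high, how long, how far along. I take them in that order, and I turn to the calculation.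

I fix the setting first. The setting, unless another is named: electronic energy, ωB97M-V/def2-TZVP//B3LYP-D3(BJ)/def2-SVP, the gas phase, with a barrier measured from the complex of the two partners. How high is the saddle point? The calculation returns a 17.9 kcal/mol barrier above the complex of the two partners, in electronic energy at ωB97M-V/def2-TZVP//B3LYP-D3(BJ)/def2-SVP in the gas phase. The blind forecast of 14.0 kcal/mol for the barrier in electronic energy above the complex of the two partners at ωB97M-V/def2-TZVP//B3LYP-D3(BJ)/def2-SVP in the gas phase turned out 3.9 kcal/mol too low.

What kind of path is this? The optimised structure has a single imaginary frequency of 439i cm-1. The path has a single stage. The step comes with a reaction energy that comes to -50.9 kcal/mol between the minima at the two ends of the path, in electronic energy at ωB97M-V/def2-TZVP//B3LYP-D3(BJ)/def2-SVP in the gas phase.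

Now the distances, one bond at a time. The saddle point shows a C5-C7 distance of 2.24 Å at the transition state. The forecast of 2.25 Å for C5-C7 turned out 0.01 Å too long, which counts as a hit. I go to the other forming bond. Here the saddle point shows an N2-C8 distance of 2.27 Å. The forecast of 2.65 Å for N2-C8 turned out 0.38 Å too long. I want the end of the path as a yardstick. The finished ring has a C5-C7 distance of 1.50 Å at the product end of the path and an N2-C8 distance of 1.43 Å.

Which orbitals face each other across the gap? The gap from the HOMO of partner A to the LUMO of partner B at B3LYP-D3(BJ)/def2-SVP, 6.2 eV, is larger than the gap from the HOMO of partner B to the LUMO of partner A at B3LYP-D3(BJ)/def2-SVP, 5.6 eV. I note that and move on.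

The last question is how far along the saddle point stands, and for that I need one more convention. By bond order is meant the Wiberg bond order in the IAO basis, by charge the IAO charge, at B3LYP-D3(BJ)/def2-SVP. Does charge cross between the molecules? Partner A has given up 0.10 e of charge at the transition state, and partner B has taken up 0.10 e of charge at the transition state. Then the bonds themselves. The new contacts carry a C5-C7 bond order of 0.29 at the transition state and an N2-C8 bond order of 0.28. Among the bonds already present in the partners, the saddle point shows a C5-N6 bond order of 1.27, a C7-C8 bond order of 2.55 and an N2-N6 bond order of 2.28. The structure has a synchronicity of 0.93 at the transition state. C5-C7 has made 28% of its change in bond order at the transition state, and N2-C8 has made 25% of its change in bond order. The two forming bonds have made 27% of their change in bond order on average. On the look of the saddle point, the blind forecast that the transition state would be early holds: the transition state is early.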